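Look at which groups sit on and next to the reacting atoms in this drawing: `O=c1o[cH:9][c:1](C(F)(F)F)[cH:5][cH:6]1.Br[C:8]#[CH:4]>>O=C1O[C@@H:9]2[C:1](C(F)(F)F)=[CH:5][C@H:6]1[CH:4]=[C:8]2Br`. The step drawn here, read from left to right, is a Diels-Alder reaction of a 2-pyrone with an alkyne.

What do you have on the left? One molecule is a six-membered ring that holds a ring oxygen and a carbonyl carbon. C9 is bonded to that ring oxygen and carries one hydrogen; C6 is bonded to the carbonyl carbon and also carries one hydrogen. The trifluoromethyl group stands on C1, the neighbour of C9. The other molecule is the alkyne, with a bromine on C8 and a hydrogen on C4.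

And on the right? You now have a single bicyclic molecule. C9 and C6 are its bridgeheads, and three bridges link them: the ring oxygen with the carbonyl carbon, then C1 with C5, then C8 with C4.

Which bonds are new? Two bonds form, C6-C4 and C9-C8, and no bond breaks. C1-C9 drops to a single bond, C6-C5 drops to a single bond, and C5-C1 rises to a double bond. C4-C8, a triple bond on the left, is a double bond on the right. C9 now has the ring oxygen, C1, C8 and its hydrogen as neighbours, and the bromine stands on C8, one atom away from C9.

Electronic energies in the gas phase are used throughout; reaction energies are differences between the separate, relaxed molecules of the two sides; the two levels differ in how the energy is computed, not in the structures: the geometries are those of B3LYP-D3(BJ)/def2-SVP. The reaction energy of this step is -35.6 kcal/mol at B3LYP/def2-SVP, -43.6 kcal/mol at B3LYP-D3(BJ)/def2-SVP: the reaction energy shifts by -8.0 kcal/mol. Over 389 counted steps of this class, the median shift is -9.0 kcal/mol and eight of ten fall between -10.6 kcal/mol and -7.8 kcal/mol; this step, one of those counted, lies inside that span. As to a further step of the class, take 9.0 kcal/mol off the value at B3LYP/def2-SVP, and the result estimates that step's reaction energy at B3LYP-D3(BJ)/def2-SVP; 1.6 kcal/mol is the margin, that span's farthest reach from its median; what the margin covers is the shift's spread among the counted steps, not the error of either level. For this step the rule yields -35.6 kcal/mol less 9.0 kcal/mol, that is -44.6 kcal/mol; the calculation at B3LYP-D3(BJ)/def2-SVP has -43.6 kcal/mol, 1.0 kcal/mol away, inside the margin.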